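A: The forecaster could see the drawn structures, the bonds that change, the level and the medium, and it could see no number from the calculation. The step as drawn is `C[SiH:3](C)[C@H:1]1[CH:2]=[CH:8][CH:5]=[C:6]1c1cc(F)cc(F)c1>>C[SiH:3](C)[C@@H:2]1[CH:1]=[C:6](c2cc(F)cc(F)c2)[CH:5]=[CH:8]1`.

B: What can anyone read off that drawing?

A: The ring has five carbons on both sides. On the left, C1 is the saturated ring carbon and carries the dimethylsilyl group, while the difluorophenyl group stands on its neighbour C6. On the right, the silyl group stands on C2, the other neighbour of C1, and the aryl group is still on C6. Si3-C1 breaks and Si3-C2 forms. C1-C6 and C8-C5 each rise to a double bond, while C2-C8 and C5-C6 each drop to a single bond.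

As drawn, from left to right, this step is a [1,5]-sigmatropic shift of a silyl group around a cyclopentadiene ring.

B: What did the forecaster make of those structures?

A: The forecaster pictured one concerted migration with silicon bridging C1 and C2 at the saddle point. The forecaster judged that carbon-silicon bonds would be long and soft, so stretching both should cost comparatively little. It expected a low barrier for that reason.

B: And the shape of the saddle point?

A: The forecaster reasoned that both sides would be conjugated dienes bearing an aryl group, so the step should be close to thermoneutral. With that balance and a symmetric bridge, the transition state should be central. The two silicon-carbon distances should be nearly equal, with the breaking one marginally longer than the forming one.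

B: Take the breaking bond now. What does the optimised structure give?

A: The calculation starts from Si3-C1 at 1.94 Å at the reactant end of the path and reaches Si3-C1 at 2.19 Å at the transition state. The forecast of 2.26 Å for Si3-C1 is 0.07 Å longer than the calculated value and counts as a hit.

B: And the forming bond?

A: Computed, the saddle point has Si3-C2 at 2.18 Å, and the product has Si3-C2 at 1.93 Å at the product end of the path. The blind forecast of 2.22 Å for Si3-C2 at the transition state is 0.04 Å longer than the calculated value and counts as a hit. Si3-C2 at the transition state, 2.18 Å, and Si3-C1, 2.19 Å, are about the same.

B: How far have those two bonds come?

A: The charges are IAO charges and the bond orders are of Wiberg's kind, in the IAO basis, at B3LYP-D3(BJ)/def2-SVP. The saddle point carries an Si3-C2 bond order of 0.39 at the transition state and an Si3-C1 bond order of 0.39. Si3-C2 has made 49% of its change in bond order, and Si3-C1 has made 51% of its change in bond order. The two forming and breaking bonds have made 50% of their change in bond order on average. The blind forecast that the transition state would be central holds: the transition state is central. At the transition state, Si3-C1 and Si3-C2 are about equally far along.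

B: What about the ring bonds?

A: The same structure has a C1-C6 bond order of 1.30 at the transition state and a C8-C5 bond order of 1.47. Opposite these stand a C2-C8 bond order of 1.32 and a C5-C6 bond order of 1.37. Along the path the bonds change in one stage.

B: And the charges on the atoms involved?

A: The calculation has C1 with a charge of -0.36 e at the reactant end of the path and C1 with a charge of -0.24 e at the transition state. Its neighbour appears as C2 with a charge of -0.15 e at the reactant end of the path and C2 with a charge of -0.24 e at the transition state. The migrating atom appears as Si3 with a charge of 0.97 e at the reactant end of the path and Si3 with a charge of 1.00 e at the transition state.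

B: That leaves the energies.

A: What follows is free energy (low modes after Grimme, 1 atm) at ωB97M-V/def2-TZVP on geometries from B3LYP-D3(BJ)/def2-SVP in the gas phase wherever nothing else is named, with each barrier counted from the minimum at the reactant end of the path. For the overall step the calculation gives a reaction energy of 0.4 kcal/mol in free energy (low modes after Grimme, 1 atm) between the minima at the two ends of the path at ωB97M-V/def2-TZVP//B3LYP-D3(BJ)/def2-SVP in the gas phase.

B: How high is the climb?

A: The climb comes out as a barrier in free energy (low modes after Grimme, 1 atm) above the minimum at the reactant end of the path at ωB97M-V/def2-TZVP//B3LYP-D3(BJ)/def2-SVP in the gas phase that comes to 13.1 kcal/mol. The blind forecast of 14.0 kcal/mol for the barrier in free energy (low modes after Grimme, 1 atm) above the minimum at the reactant end of the path at ωB97M-V/def2-TZVP//B3LYP-D3(BJ)/def2-SVP in the gas phase lies 0.9 kcal/mol over the calculated value and counts as a hit.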